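Bonds to make and bonds to break, called by their atom labels, start from this drawing: `c1ccc(-[c:6]2nc[cH:2][n:4][n:1]2)cc1.N#C[C:9]#[C:5]C#N>>N#C[c:9]1[c:6](-c2ccccc2)nc[cH:2][c:5]1C#N.[N:4]#[N:1]`. As drawn, from left to right, this step is a Diels-Alder reaction of a triazine or pyridazine with an alkyne in which dinitrogen leaves in the same kinetic step. From the saddle point the path followed at this level leads down to the aromatic ring and dinitrogen and passes the bicyclic adduct's geometry without stopping at a minimum.

The triazine on the left is a six-membered ring of three carbons and three nitrogens. N1 and N4 are neighbours in that ring, and the third nitrogen carries no label. C6 is bonded to N1 and to the unlabelled nitrogen, and it carries a phenyl ring. C2 is bonded to N4 and to an unlabelled ring carbon, and it carries one hydrogen. The alkyne on the left is a chain of four carbons with a nitrogen at each end. C9 and C5 are the two carbons of its central triple bond, and each of them carries a cyano group.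

Two bonds form, C6-C9 and C2-C5, each joining a ring carbon of the triazine to a carbon of the alkyne. Two bonds break, C6-N1 and N4-C2, and these cut the pair N1 and N4 out of the ring. That pair is the dinitrogen on the right, two atoms joined by a triple bond. The other molecule on the right is a pyridine, a six-membered ring of five carbons and one nitrogen. Its ring runs C9, C6, the unlabelled nitrogen, the unlabelled carbon, C2, C5 and back to C9. The triple bond of the alkyne, C9-C5, is a ring bond of the pyridine.

One set of geometries, optimised at B3LYP-D3(BJ)/def2-SVP, serves both levels; all energies are electronic energies in the gas phase; a reaction energy is the difference between the separate, relaxed molecules of the two sides. From B3LYP-D3(BJ)/def2-SVP to ωB97M-V/def2-TZVP this step's reaction energy goes from -92.1 kcal/mol to -101.4 kcal/mol, a shift of -9.3 kcal/mol. For this class (156 counted steps), the same change of level shifts the reaction energy by -2.1 kcal/mol in the median, by -3.2 kcal/mol to -1.1 kcal/mol in eight of ten; this step is among those counted and lies under that span. Given a further step of the class, its reaction energy at B3LYP-D3(BJ)/def2-SVP less 2.1 kcal/mol stands for the one at ωB97M-V/def2-TZVP, give or take 1.1 kcal/mol (how far that span reaches from its median); that margin is on the change of level alone. For this step the rule yields -92.1 kcal/mol less 2.1 kcal/mol, that is -94.2 kcal/mol; at ωB97M-V/def2-TZVP the calculation gives -101.4 kcal/mol, 7.2 kcal/mol away, outside the margin.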